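Which bonds change, and between which named atoms, in the step `CC(=O)OC[CH2:9][S:2][S@@:7](C)=[O:5]>>CC(=O)OC[CH:9]=[S:2].C[S:7][OH:5]`?

H9-O5 has to be made, while H9-C9 and S2-S7 have to be broken. As drawn, from left to right, this step is a syn elimination of a thiosulfinate over five centres, giving a thiocarbonyl compound and a sulfenic acid.

The reactant is a single molecule, a thiosulfinate that also holds an acetate ester. C9 is a methylene carbon carrying H9, S2 and a second methylene group, and this second methylene group bears the ester oxygen of the acetate. S7 carries a methyl group, S2 and a doubly bonded O5, and it is drawn as a stereocentre. H9 passes from C9 to O5. C9-S2 rises to a double bond, which makes C9 the thiocarbonyl carbon of the first product. S7-O5 drops to a single bond. In the sulfenic acid, S7 is bonded to its methyl group and O5, and O5 bears the former H9. At the saddle point, H9, C9, S2, S7 and O5 form the ring of the reacting atoms.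

Nothing was optimised in a solvent model: the gas-phase geometries are kept, and the energy in such a model is computed on them as they are; the barriers told here are electronic energies, all at B3LYP-D3(BJ)/def2-SVP; the zero of every barrier is the reactant at its lowest located minimum. This step has a barrier of 18.6 kcal/mol in a conductor-like polarizable continuum model of acetonitrile and one of 18.2 kcal/mol in the SMD (solvation model based on density) continuum model of acetonitrile; that makes a shift of -0.4 kcal/mol. In the class as counted, 89 steps, the barrier shifts by a median of -0.5 kcal/mol, in eight of ten steps by -0.7 kcal/mol to -0.3 kcal/mol; this step belongs to those counted and lies within that span. If a further step of this class is in question, the estimate of the barrier in the SMD model of acetonitrile is the value in the conductor-like model of acetonitrile less 0.5 kcal/mol; the margin that goes with the estimate is 0.2 kcal/mol, the farthest that the span runs from its median; what the margin covers is the shift's spread among the counted steps, not a model's error. Carried out on this step, the rule gives 18.6 kcal/mol less 0.5 kcal/mol, that is 18.1 kcal/mol, while the SMD model of acetonitrile gives 18.2 kcal/mol, so that 0.1 kcal/mol lies between the two, inside the margin; with nothing taken off the gap would be 0.4 kcal/mol. The def2-SVP basis is too small for the bonds of oxidised sulfur. On the same geometries the more reliable ωB97M-V/def2-TZVP puts this step's gas-phase barrier 10.1 kcal/mol higher than B3LYP-D3(BJ)/def2-SVP does.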